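The tail stays the same on both sides: the hydroxyl carbon, the aryl ether, the propyl chain and the piperidine ring. The step I have to judge is this one: `[RhH:1]<-1(<-[C-]#[O+])(<-[P](C(C)C)(C(C)C)C(C)C)(<-[CH2:2]=[CH:4]1C[C@H](O)c1ccc(cc1)OCCCN1CCCCC1)<-[C-]#[O+]>>[Rh:1](<-[P](C(C)C)(C(C)C)C(C)C)([C@H:4]([CH3:2])C[C@@H](c1ccc(cc1)OCCCN1CCCCC1)O)(<-[C-]#[O+])<-[C-]#[O+]`.

In kind, the step is an insertion of an alkene into a rhodium-hydrogen bond that gives the branched alkyl. I read the metal next. The ligands on Rh1 at the start include triisopropylphosphine and two carbon monoxide ligands. Both geometries and energies were computed with a neural network potential named OrbMol v2. In the drawing C2-H1 forms while Rh1-H1 and Rh1-C2 break. At the start the alkene lies across the line from Rh1 to H1, so its turn is part of the climb.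

The forecaster had the kind of step, the drawing and a short note on the start, and no number. It read the metal as a saturated hydride holding the alkene side-on, and it reasoned that the alkene had to turn and the hydride had to bend toward C2, at a cost in back-donation with the carbonyls already competing for the metal's electrons. It sent the hydrogen to the terminal carbon C2 while C4 stayed on Rh1, which put the substituted carbon beside the bulky phosphine and added a little strain, and it judged that the remote chain mattered only through weak contacts. That reasoning led it to a barrier somewhat above that of a simple aligned insertion. For the end it pictured an unsaturated, roughly square-planar alkyl, perhaps helped by an agostic contact with the new methyl group, with relief at the less crowded metal offsetting the secondary carbon, and it called the step slightly uphill. At the saddle point it pictured Rh1, C4, C2 and H1 in a compact ring, with the hydrogen still tightly held, Rh1-H1 stretched only a little and C2-H1 still long.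

OrbMol v2 aims to copy ωB97M-V/def2-TZVPD, and a small network taught at that level on similar steps corrected the electronic energies. Now the energies. Gas-phase electronic energy is meant, counted from the first minimum. I find a climb of 11.7 kcal/mol to the saddle point. The barrier is that of a single initial conformer. The guess of 13.0 kcal/mol for the barrier came out 1.3 kcal/mol too high. The end lies 5.2 kcal/mol below the start. For end minus start the forecast came to 2.0 kcal/mol, 7.2 kcal/mol too high.

Now the hydrogen. Before the step Rh1-H1 is 1.56 Å, at the transition state 1.62 Å. For Rh1-H1 at the transition state the guess was 1.63 Å, 0.01 Å too long. C2-H1 passes from 1.62 Å at the saddle to 1.09 Å after the step. The forecast of 1.68 Å for C2-H1 at the saddle point ended up 0.06 Å too long.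

Now the carbons. Rh1-C2 is 2.27 Å at the saddle. Rh1-C4 reads 2.16 Å in the transition structure. Before the step C4-C2 is 1.39 Å, at the transition state 1.42 Å, after the step 1.54 Å. The angle C4-Rh1-H1 measures 78° at the saddle. The angle Rh1-H1-C2 is 89° in the transition state.

Last, the bookkeeping. The electronic energies include no zero-point energy, while a hydrogen moves in this step. Forms with the ligands rearranged were not computed. The earlier and later steps of the cycle were not calculated.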